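`CC(=O)O[C@@H:3]1[C:8](=O)[CH:1]=[C:5]1Cl`

A: C3 carries an acetoxy group and one hydrogen, C8 the ketone oxygen, C5 the chlorine and C1 one hydrogen, all on the left of `CC(=O)O[C@@H:3]1[C:8](=O)[CH:1]=[C:5]1Cl>>CC(=O)O/[CH:3]=[C:5](\Cl)[CH:1]=[C:8]=O`.

B: How are those four carbons linked?

A: They close a four-membered ring, running C3, C8, C1, C5 and back to C3. The ring's one double bond joins C1 and C5. The chlorine therefore stands on an alkene carbon, and C1 links that alkene carbon to the ketone carbon.

B: So C3 is the one saturated ring carbon, bonded to the acetoxy oxygen, to C8 and to C5. Which ring bond goes?

A: The right side of the reaction answers that. C8-C3 breaks, the ring is gone, and an open chain stands in its place.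

B: What becomes of the two carbons that were joined by that bond?

A: C8 keeps its oxygen, and C8-C1 rises to a double bond, so C1, C8 and that oxygen make up a ketene unit. At the other end of the chain, C5-C3 rises to a double bond, and C1-C5 drops to a single bond.

B: And the substituents?

A: The chlorine stays on C5, which now holds C3 through a double bond and C1 through a single bond. C3 is a stereocentre as drawn in the reactant, and in the product it is an alkene carbon with the same acetoxy group and hydrogen.

B: So one molecule goes in and one isomer comes out, and no bond of the acetoxy group changes. How high is the barrier to this opening?

A: No structure was relaxed in a solvent: each number there rests on single points at the gas-phase geometries and is set against the gas phase; energies are electronic, at B3LYP-D3(BJ)/def2-SVP, the barrier counted from the minimum at the reactant end of the path; 0.5 kcal/mol or less counts as about the same. The calculation finds a barrier of 20.2 kcal/mol in the gas phase for this opening.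

B: All of that belongs to the one step from the four-membered ring to the open chain.

A: In acetonitrile the conductor-like model raises the barrier by 1.4 kcal/mol and SMD raises it by 1.9 kcal/mol. In toluene the conductor-like model raises the barrier by 0.8 kcal/mol and SMD raises it by 1.3 kcal/mol.

B: In the conductor-like model the barrier comes out 0.6 kcal/mol higher in acetonitrile than in toluene.

A: Charges are IAO charges. The labelled atoms are C3, C8, C1 and C5, the ring carbons of the reactant as drawn: C8-C3 breaks, C5-C3 and C8-C1 rise to double bonds, and C1-C5 drops to a single bond. At the transition state the labelled atoms bear 0.13 e more charge, signs aside, than at the reactant end of the path. Of every 100 steps computed alike whose labelled atoms bear over 0.10 e more charge, signs aside, at the transition state, acetonitrile in the conductor-like model lowers the barrier in 64, leaves it about the same in 21 and raises it in 15: this step is one of the 15 with the higher barrier; in SMD acetonitrile raises this step's barrier.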